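How high a barrier stands between a methyl hydrogen at one end of this molecule and the methylene carbon at the other? The step as drawn is `C[C-:10]([N+:1](C1CC1)=[CH2:9])/[CH:8]=[C:6](/C)[CH3:5]>>C/[C:10]([N:1](C1CC1)[CH3:9])=[CH:8]/[C:6](C)=[CH2:5]`.

As drawn, from left to right, this step is a [1,6] shift of hydrogen from a methyl group, cis to the dipole on the far carbon of the vinyl group, to the methylene end of a vinyl azomethine ylide, giving an N-methyl-1-aminodiene.

Start with the left-hand structure. N1 carries the formal plus charge and a double bond to the methylene carbon C9; it also carries a cyclopropyl group. C10, next to N1, carries the formal minus charge and a methyl group. C10 is joined to C8, and C8 has a double bond to C6. C6 bears two methyl groups, and one of them, C5, holds the hydrogen H5 that moves. The chain runs C5, C6, C8, C10, N1, C9, and H5 goes from one end of it to the other.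

Now the right-hand structure. The drawing has H5-C9 forming and H5-C5 breaking. Along the chain, C5-C6 rises to a double bond, C8-C10 rises to a double bond, C6-C8 drops to a single bond and N1-C9 drops to a single bond. Both formal charges are gone, and C9 has become a methyl group on a neutral nitrogen.

Three things stay open, and for them the charges are IAO charges and the bond orders are of Wiberg's kind, in the IAO basis, at B3LYP-D3(BJ)/def2-SVP. How far has each bond to H5 come at the transition state? What has the chain done by then? Does H5 pick up charge in transit?

The saddle point has a single imaginary frequency of 750i cm-1, and it holds the hydrogen between its two carbons with 1.56 Å for H5-C9 and 1.25 Å for H5-C5 at the transition state. Of those two bonds, H5-C9 stands at 29% of its change in bond order, while H5-C5 stands at 30% of its change in bond order. H5-C5 and H5-C9 are about equally far along at the transition state, with a synchronicity of 0.98 at the transition state.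

At the methyl end of the chain, the structure has a bond order of 1.24 for C5-C6 at the transition state and a bond order of 1.47 for C6-C8. Toward the nitrogen it has a bond order of 1.36 for C8-C10 and a bond order of 1.21 for N1-C9.

For the hydrogen itself, the calculation has H5 with a charge of 0.13 e at the reactant end of the path and H5 with a charge of 0.13 e at the transition state.

And where does this point lie between the two ends? The saddle point is early, and the path has a single stage.

That leaves the question from the start, the height of the climb. What follows is free energy (low modes after Grimme, 1 M) at ωB97M-V/def2-TZVP on geometries from B3LYP-D3(BJ)/def2-SVP in the gas phase, with each barrier counted from the minimum at the reactant end of the path, wherever nothing else is named. The hydrogen's passage has a barrier of 3.0 kcal/mol above the minimum at the reactant end of the path, in free energy (low modes after Grimme, 1 M) at ωB97M-V/def2-TZVP//B3LYP-D3(BJ)/def2-SVP in the gas phase. Where the step ends is the last thing to ask, and here the calculation gives a reaction energy of -30.3 kcal/mol between the minima at the two ends of the path, in free energy (low modes after Grimme, 1 M) at ωB97M-V/def2-TZVP//B3LYP-D3(BJ)/def2-SVP in the gas phase.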